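`C[C:1](C)(C)[N:8](O)[C:9](N)=[O:3]>>C[C:1](C)(C)[O:3]/[C:9](N)=[N:8]/O` The reactant as drawn is a urea that carries a tert-butyl group and a hydroxyl group on one nitrogen and an amino group on the carbonyl carbon. In the product the tert-butyl group sits on oxygen, and the carbon-nitrogen double bond bears the hydroxyl group. One bond forms, C1-O3, and one bond breaks, C1-N8; the reacting atoms make a ring of four atoms at the transition state.

Reactant end of the path, transition state, product end: in that order, the Wiberg orders (IAO basis, at B3LYP-D3(BJ)/def2-SVP) of the bonds that change: C1-O3 0.00, 0.28, 0.87; C1-N8 0.93, 0.23, 0.00; N8-C9 1.08, 1.38, 1.62; C9-O3 1.63, 1.36, 1.08. C1 is the quaternary carbon of the tert-butyl group, and in the calculation of the bonds that form or break, C1-N8, which breaks, has come furthest at the transition state, 75% of its change in bond order, and C1-O3, which forms, least, 31%. The synchronicity at the transition state is 0.59: it is counted only over the bonds that form or break (C1-O3 and C1-N8), not over those that only change their order, and 1 would mean that all of them have gone through the same share of their change in bond order.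

In e, and once more in the order reactant end of the path, transition state, product end, the labelled atoms bear these IAO charges, at B3LYP-D3(BJ)/def2-SVP: C1 0.16, 0.28, 0.25; N8 -0.09, -0.32, -0.29; C9 0.49, 0.46, 0.43; O3 -0.53, -0.54, -0.36. N8 is the nitrogen that holds the hydroxyl group, placed between the tert-butyl group and the carbonyl carbon; in the computed structures among the labelled atoms N8 has become more negative by 0.23 e on the way to the transition state, more than any other. For the carbon with three methyl groups that travels from nitrogen to the carbonyl oxygen, the largest shift toward positive charge among the labelled atoms on the way to the transition state is C1's: 0.12 e. The Wiberg orders of an atom's own changing bonds, summed at the reactant end of the path, then at the transition state, then at the product end: N8 (C1-N8 and N8-C9): 2.01, 1.61, 1.62, with a value at the transition state that is neither its lowest nor its highest by as much as 0.10; C1 (C1-O3 and C1-N8): 0.93, 0.51, 0.87, with its lowest value at the transition state. For the passage of the tert-butyl group across the ring of four atoms, the calculation gives a barrier in electronic energy above the minimum at the reactant end of the path at ωB97M-V/def2-TZVP//B3LYP-D3(BJ)/def2-SVP in the gas phase that comes to 68.2 kcal/mol.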